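The starting material `C[c:5]1[nH][n:2][c:9](N)[c:4]1N` is a five-membered ring holding two neighbouring nitrogens. C5 carries a methyl group and sits next to the ring nitrogen that bears the hydrogen. C4 and C9 each carry an amino group, and C9 is bonded to N2, the ring nitrogen that has no hydrogen. With labels the step is `C[c:5]1[nH][n:2][c:9](N)[c:4]1N>>C[C@:5]12N[N:2]1[C:9](N)=[C:4]2N`.

Reading the product `C[C@:5]12N[N:2]1[C:9](N)=[C:4]2N` against the reactant, one new bond appears, and it runs across the ring. C5-N2 forms, and that closes a small ring onto the old one, so the product is bicyclic, with C5 as a bridgehead carbon that still holds its methyl group. In the product drawing C9-C4 is a double bond with an amino group at each end, while C4-C5 and C9-N2 are single bonds. At the saddle point C5 and N2 form a ring of three atoms with the NH nitrogen between them, while the reacting atoms C5, C4, C9 and N2 form the larger ring beside it.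

The saddle point and the minima on both sides of it were optimised at B3LYP-D3(BJ)/def2-SVP; every other level is a single point on those structures. What a synthetic chemist wants from such a result is plain enough. How high is the climb for pinching C5 and N2 together? How much does the number move when the level is changed? Does the dispersion term matter for a molecule of this size?

A convention comes ahead of any number: energies are given in electronic energy at B3LYP-D3(BJ)/def2-SVP in the gas phase, unless something else is named, and a barrier is counted from the minimum at the reactant end of the path.

The shifts come ahead of the barriers. For the dispersion term, at B3LYP-D3(BJ)/def2-SVP, in electronic energy, the D3(BJ) dispersion term moves the barrier, counted from the minimum at the reactant end of the path, by 0.7 kcal/mol, which counts as about the same. Going on to the next level in line, set against B3LYP-D3(BJ)/def2-SVP, M06-2X/def2-TZVP//B3LYP-D3(BJ)/def2-SVP lowers the barrier, counted from the minimum at the reactant end of the path, by 2.5 kcal/mol, both in electronic energy in the gas phase. For the remaining level, set against B3LYP-D3(BJ)/def2-SVP, ωB97M-V/def2-TZVP//B3LYP-D3(BJ)/def2-SVP lowers the barrier, counted from the minimum at the reactant end of the path, by 4.6 kcal/mol, both in electronic energy in the gas phase.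

Now the barriers themselves, in the same order of levels: on the geometries optimised at B3LYP-D3(BJ)/def2-SVP, the saddle point's and those of the minima on both sides, the barrier in electronic energy above the minimum at the reactant end of the path in the gas phase comes to 100.1 kcal/mol at B3LYP-D3(BJ)/def2-SVP, 99.5 kcal/mol at B3LYP/def2-SVP, 97.6 kcal/mol at M06-2X/def2-TZVP and 95.5 kcal/mol at ωB97M-V/def2-TZVP.

That leaves the question of where the bicyclic product lies relative to the starting ring. At the level of the geometries the calculation finds a reaction energy of 79.2 kcal/mol in electronic energy between the minima at the two ends of the path at B3LYP-D3(BJ)/def2-SVP in the gas phase. Leaving out the dispersion term gives a reaction energy of 78.3 kcal/mol in electronic energy between the minima at the two ends of the path at B3LYP/def2-SVP//B3LYP-D3(BJ)/def2-SVP in the gas phase. The third level in line returns a reaction energy of 72.8 kcal/mol in electronic energy between the minima at the two ends of the path at M06-2X/def2-TZVP//B3LYP-D3(BJ)/def2-SVP in the gas phase. The fourth level comes out with a reaction energy of 72.4 kcal/mol in electronic energy between the minima at the two ends of the path at ωB97M-V/def2-TZVP//B3LYP-D3(BJ)/def2-SVP in the gas phase.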